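`[CH:7]#[N+:6][S-:8].C[C:1]1=[CH:4]CCCC1=O`

The bonds to be made are C7-C4 and S8-C1, and the drawn reaction holds both: `[CH:7]#[N+:6][S-:8].C[C:1]1=[CH:4]CCCC1=O>>C[C@@:1]12C(=O)CCC[C@@H:4]1[CH:7]=[N:6][S:8]2`. In the same step C4-C1 drops to a single bond, and C7-N6 goes from triple to double in the drawing.

The left-hand reactant, `[CH:7]#[N+:6][S-:8]`, is a chain of three heavy atoms. C7 carries one hydrogen and a triple bond to N6, N6 bears the formal positive charge, and S8, bonded to N6, bears the formal negative charge. The right-hand reactant, `C[C:1]1=[CH:4]CCCC1=O`, is a six-membered ring with a carbonyl group. In it C1 carries the methyl group and stands beside the carbonyl carbon, C4 carries one hydrogen, and C4-C1 is the ring's double bond. The ends of the chain, C7 and S8, meet C4 and C1, so a new ring closes through C1, C4, C7, N6 and S8. The product, `C[C@:1]12[S:8][N:6]=[CH:7][C@H:4]1CCCC2=O`, holds a five-membered ring fused to the six-membered one. C1 and C4 are its two ring-fusion carbons, and C1 keeps the methyl group.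

The step drawn here, read from left to right, is a 1,3-dipolar cycloaddition of a nitrile sulfide to an alkene.

The path can now be followed from the reactant end, with two sites to watch: C7 and C4 at one end of the chain, S8 and C1 at the other. Barriers are counted from the complex of the two partners; unless something else is named they are given in electronic energy, in the gas phase, at B3LYP-D3(BJ)/def2-SVP. The charges are IAO charges and the bond orders are of Wiberg's kind, in the IAO basis. Where does the transition state lie on the path? The transition state comes at 23% of the stretch of the path in which the bonds change, and judged by how far the bond changes have come, the transition state is early. The bonds to look at are C7-C4 and S8-C1. 24% into the stretch of the path in which the bonds change, the electronic energy at B3LYP-D3(BJ)/def2-SVP in the gas phase stands at 8.5 kcal/mol above the complex of the two partners; C7-C4 is 2.18 Å long (bond order 0.31), S8-C1 is 2.94 Å long (0.17).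

How high is that transition state? The calculation gives a barrier of 8.5 kcal/mol in electronic energy above the complex of the two partners at B3LYP-D3(BJ)/def2-SVP in the gas phase. Beside it stands a barrier of 12.3 kcal/mol in electronic energy above the complex of the two partners at ωB97M-V/def2-TZVP//B3LYP-D3(BJ)/def2-SVP in the gas phase.

Each end of the chain of C7, N6 and S8 has its own new bond to make, C7-C4 at one end and S8-C1 at the other. Do the two change together or one after the other? Along the path S8-C1 lags behind C7-C4. C7-C4 reaches half of its change at 34% of the stretch of the path in which the bonds change, and S8-C1 reaches half of its change at 52% of that stretch. The path has a single stage.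

On the product side of the path, S8-C1 is the bond to look at, beside C7-C4. 97% into the stretch of the path in which the bonds change, the electronic energy at B3LYP-D3(BJ)/def2-SVP in the gas phase stands at 28.9 kcal/mol below the complex of the two partners; C7-C4 is 1.52 Å long (bond order 0.97), S8-C1 is 2.12 Å long (0.80). The point at 97% of that stretch is not the path's end: its energy stands 6.0 kcal/mol above the minimum at the product end of the path. The step has a reaction energy of -34.9 kcal/mol in electronic energy between the minima at the two ends of the path at B3LYP-D3(BJ)/def2-SVP in the gas phase. This step's reaction energy is better taken from ωB97M-V/def2-TZVP, which on the same geometries gives -44.1 kcal/mol.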